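In `C[CH:9]=[N+:5]=[N-:2]`, C9 bears a methyl group and one hydrogen, and it is bonded to N5, which is bonded in turn to the terminal N2. N5 carries the formal positive charge and N2 the formal negative charge. In `COC(=O)C[C:8]#[C:4]C`, C4 bears a methyl group, while C8 bears a methylene group that links it to the carbonyl carbon of the methyl ester. The product as drawn is `COC(=O)C[C:8]1=[C:4](C)[N:2]=[N:5][C@H:9]1C`. Two bonds form, C9-C8 and N2-C4, and the ring they close has five atoms: C9, C8, C4, N2 and N5. C9-N5 drops to a single bond. C8-C4 is drawn as a triple bond in the reactant and as a double bond in the product. The methyl ester stays outside the new ring, attached through the methylene group on C8. The step drawn here, read from left to right, is a 1,3-dipolar cycloaddition of a diazo compound to an alkyne.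

The forecaster reasoned that the ester group was one carbon too far from the triple bond to conjugate with it. It reasoned that only a weak inductive pull would reach the alkyne. The forecaster thought the alkyne essentially unactivated and a poor partner for the diazo compound. It argued that the orbital gap would be large and that the barrier would go up with it. The forecaster expected the step to be strongly exothermic. It reasoned that the alkyne pi bond given up would be weak beside the two sigma bonds gained. It reasoned that the product would keep two pi bonds.

At the transition state the reacting atoms form a ring of five atoms. The first question is how high that saddle point stands. What follows is electronic energy at ωB97M-V/def2-TZVP on geometries from B3LYP-D3(BJ)/def2-SVP in the gas phase, with each barrier counted from the separated molecules, wherever nothing else is named. The calculation gives a barrier of 16.0 kcal/mol above the separated molecules, in electronic energy at ωB97M-V/def2-TZVP//B3LYP-D3(BJ)/def2-SVP in the gas phase. As for the height of this saddle point, the blind forecast of 20.0 kcal/mol for the barrier in electronic energy above the separated molecules at ωB97M-V/def2-TZVP//B3LYP-D3(BJ)/def2-SVP in the gas phase was 4.0 kcal/mol too high.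

The two partners also form a complex, and that minimum offers a second zero. The same saddle point then carries a barrier of 20.5 kcal/mol above the complex of the two partners, in electronic energy at ωB97M-V/def2-TZVP//B3LYP-D3(BJ)/def2-SVP in the gas phase. The gap between the two zeros can be read at the level of the geometries: counted from the complex of the two partners the barrier in electronic energy at B3LYP-D3(BJ)/def2-SVP in the gas phase is 6.4 kcal/mol higher than counted from the separated molecules. One caution: in a basis of this size each partner borrows the other's basis functions once the two are close, which lowers the complex and the transition state by a few kcal/mol against the separated molecules (basis-set superposition).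

The next thing to vary is the level of theory, with the geometries left untouched. With the saddle point and the minima on both sides kept as optimised at B3LYP-D3(BJ)/def2-SVP, the barrier in electronic energy above the separated molecules in the gas phase comes to 12.2 kcal/mol at B3LYP-D3(BJ)/def2-SVP, 15.8 kcal/mol at M06-2X/6-311+G(d,p), 14.2 kcal/mol at PBE0-D3(BJ)/def2-TZVP, 15.6 kcal/mol at ωB97X-D/def2-SVP and 16.0 kcal/mol at ωB97M-V/def2-TZVP. Each shift starts from the level of the geometries. Going from B3LYP-D3(BJ)/def2-SVP to M06-2X/6-311+G(d,p)//B3LYP-D3(BJ)/def2-SVP, in electronic energy in the gas phase, raises the barrier, counted from the separated molecules, by 3.6 kcal/mol. Likewise, going from B3LYP-D3(BJ)/def2-SVP to PBE0-D3(BJ)/def2-TZVP//B3LYP-D3(BJ)/def2-SVP, in electronic energy in the gas phase, raises the barrier, counted from the separated molecules, by 2.0 kcal/mol. Lastly, going from B3LYP-D3(BJ)/def2-SVP to ωB97X-D/def2-SVP//B3LYP-D3(BJ)/def2-SVP, in electronic energy in the gas phase, raises the barrier, counted from the separated molecules, by 3.4 kcal/mol.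

There remains the place where the step leads. The two sides differ by a reaction energy of -60.6 kcal/mol between the separate, relaxed molecules of the two sides, in electronic energy at ωB97M-V/def2-TZVP//B3LYP-D3(BJ)/def2-SVP in the gas phase. The path has a reaction energy of -55.4 kcal/mol between the minima at the two ends of the path, in electronic energy at ωB97M-V/def2-TZVP//B3LYP-D3(BJ)/def2-SVP in the gas phase. The same ends also show a reaction energy of -50.7 kcal/mol between the minima at the two ends of the path, in electronic energy at B3LYP-D3(BJ)/def2-SVP in the gas phase. The blind forecast of -45.0 kcal/mol for the reaction energy in electronic energy between the separate, relaxed molecules of the two sides at ωB97M-V/def2-TZVP//B3LYP-D3(BJ)/def2-SVP in the gas phase was 15.6 kcal/mol too high.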